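`CC(=O)O[C@@H:5]1[O:9][CH:1]=[C:8]1C`

Notes to self on the bonds to make and break at O9, C1, C5 and C8 in `CC(=O)O[C@@H:5]1[O:9][CH:1]=[C:8]1C>>CC(=O)O/[CH:5]=[C:8](\C)[CH:1]=[O:9]`. O9-C5 breaks. O9-C1 rises to a double bond. C8-C5 rises to a double bond. C1-C8 drops to a single bond. No bond forms between atoms that were apart on the left, which makes this a ring opening and an isomerisation: same atoms on both sides, no formal charges anywhere.

Read the left side slowly. The reactant as drawn holds a four-membered ring of three carbons and one oxygen. Going round it: C5 is joined to O9, O9 to C1, C1 to C8 by the ring's double bond, and C8 back to C5. C5 carries the acetoxy group through that group's single-bonded oxygen, plus one hydrogen, and it is the stereocentre of the molecule. C1 carries one hydrogen. C8 carries the methyl group. O9 is the one ring heteroatom, an ether-type oxygen held between C5 and C1.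

Now the right side. Cutting O9-C5 leaves an open chain running C5, C8, C1, O9. C1 and O9 now make up an aldehyde, with C1 keeping its hydrogen. C5 and C8 make up a carbon-carbon double bond, with the acetoxy group on C5 and the methyl group on C8. C5 is no longer a stereocentre.

Bookkeeping in curly arrows: the pair of O9-C5 moves in between O9 and C1, and the second pair of C1-C8 moves in between C8 and C5. The acetoxy group and the methyl group have no bond on this list, and their bonds stay as drawn. The question left is how high the saddle point of this opening stands.

Energies are electronic, at B3LYP-D3(BJ)/def2-SVP; the barrier is counted from the minimum at the reactant end of the path; each number in a solvent rests on single points at the gas-phase geometries and is set against the gas phase; 0.5 kcal/mol or less counts as about the same. The calculation finds a barrier of 18.0 kcal/mol in the gas phase for this ring opening. In acetonitrile the conductor-like model lowers the barrier by 0.9 kcal/mol and SMD lowers it by 0.6 kcal/mol. In toluene the conductor-like model lowers the barrier by 0.5 kcal/mol and SMD lowers it by 0.2 kcal/mol: both count as about the same as in the gas phase. Acetonitrile and toluene leave the barrier about where the other does, 0.4 kcal/mol apart, both in the conductor-like model. By charge is meant the IAO charge. The labelled atoms are C1, C5, C8 and O9, the ring atoms of the reactant as drawn: O9-C5 breaks, O9-C1 and C8-C5 rise to double bonds, and C1-C8 drops to a single bond. The labelled atoms bear 0.16 e more charge, whatever its sign, at the transition state than at the reactant end of the path. Of every 100 steps computed alike whose labelled atoms bear over 0.10 e more charge, signs aside, at the transition state, acetonitrile in the conductor-like model lowers the barrier in 64, leaves it about the same in 21 and raises it in 15: this step is one of the 64 with the lower barrier; in SMD acetonitrile lowers this step's barrier.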